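`c1cc([C:8]2(c3ccncc3)[N:4]=[N:3][CH2:7][S:1]2)ccn1`

Two pyridine rings, each joined through the carbon opposite its ring nitrogen, sit on C8. This carbon has four single bonds and no hydrogen: one to each pyridine ring, one to S1 and one to N4. The other carbon next to sulfur, C7, is a methylene group with two hydrogens, and its remaining bond goes to N3. The reaction as drawn is `c1cc([C:8]2(c3ccncc3)[N:4]=[N:3][CH2:7][S:1]2)ccn1>>c1cc([C-:8](c2ccncc2)[S+:1]=[CH2:7])ccn1.[N:4]#[N:3]`. As drawn, from left to right, this step is a loss of dinitrogen from a 2,5-dihydro-1,3,4-thiadiazole to a reactive thiocarbonyl ylide, which goes on to a thiirane in the Barton-Kellogg olefination.

The starting molecule has one five-membered ring besides the pyridine rings, made up of C8, N4, N3, C7 and S1, with a double bond between N3 and N4. It carries no formal charges. Two bonds break in this step, C7-N3 and N4-C8, one on each side of the nitrogen pair. The ring opens at both places, and N3 and N4 leave as a separate molecule of dinitrogen, where N3-N4 is a triple bond. The other product is an open chain of C7, S1 and C8. What is new in it is this: C7-S1 rises to a double bond, S1 carries a formal positive charge, and C8, with its two pyridine rings, carries a formal negative charge. These two charges stand on neighbouring atoms, and the chain as a whole is neutral.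

Harmonic frequencies, geometries and energies all come from B3LYP-D3(BJ)/def2-SVP; an ideal gas, 1 atm, 298.15 K; both barriers are heights above the reactant at its lowest located minimum; throughout this class one molecule passes through the saddle point. A free energy of activation holds more than the electronic barrier: the changes in zero-point energy and thermal enthalpy, and the entropy change times minus the temperature. On this step a correction of -1.8 kcal/mol links the electronic barrier, 19.3 kcal/mol, to the barrier in free energy, 17.5 kcal/mol. Four in five of 36 counted steps of the class show a correction from -3.5 kcal/mol to -1.8 kcal/mol, median -2.4 kcal/mol; this step's correction lies at the upper end of that range. For a further step of the class: its electronic barrier less 2.4 kcal/mol, margin 1.1 kcal/mol: enough in at least four of five counted steps. For this step the median correction gives 16.9 kcal/mol, the computed barrier 17.5 kcal/mol: a gap of 0.6 kcal/mol, inside the margin.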